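A: Which bonds form and break when this manganese hydride meets a ketone with two fluorines beside its carbonyl? `CC(C)(C)CCC(F)(F)[C:2](C)=[O:8].[MnH:6]<-1<-2(<-[C-]#[O+])(<-[NH:3](CC[P:4]1(C)C)CC[P:5]2(C)C)<-[C-]#[O+]>>CC(C)(C)CCC(F)(F)[C@@H:2](C)[O-:8].[Mn+:6]<-1<-2(<-[C-]#[O+])(<-[P:4](CC[NH:3]1CC[P:5]2(C)C)(C)C)<-[C-]#[O+]`

B: As the drawing has it, C2-H6 forms, and Mn6-H6 breaks.

A: What sort of step is that?

B: The change drawn is a hydride transfer from manganese to a carbonyl carbon, which gives an ion pair.

A: What supplied the structures here?

B: Both geometries and energies are those of OrbMol v2 (a neural network potential).

A: What sits on the metal, and what does the ketone carry?

B: At the start Mn6 carries two carbon monoxide ligands and an amine pincer with two dimethylphosphino arms. H6 is also bonded to Mn6, H3 is bonded to N3, and each phosphorus arm closes a five-membered ring with Mn6 through two carbons. The ketone has a methyl group on C2, and its other side runs through the difluorinated carbon into an alkyl chain ending in a tert-butyl group. The two drawn molecules lie together as a single complex at the start. All three points were computed with paired spins, as a singlet.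

A: Where does the step stop?

B: The step ends at an ion pair, in which O8 is held by H3 on N3. At the end H6 still bridges to Mn6, though the drawing shows no bond. C2 there carries O8 by a single bond, beside the methyl group and the difluorinated carbon.

A: What did the forecaster make of all this?

B: The forecaster saw the structures, the type of step, the method and a remark on the start, and no number. The forecaster judged H6 fairly hydridic, on a metal made electron-rich by the phosphine and amine donors and only partly relieved by the carbon monoxide ligands. It reasoned that the two fluorines beside C2 pulled density from the carbonyl, lowered its acceptor orbital and stabilised the developing alkoxide on O8, while the alkyl chain and the methyl on C2 mattered little. It expected H3 to hydrogen-bond to O8 throughout, giving a concerted outer-sphere delivery that stopped short of proton transfer, and it judged that a start already organised by that contact left only a modest barrier. It reasoned that separating charge in the gas phase normally cost a great deal, but that the contact pair and the stabilised anion held that cost down, while the lost metal bond and the open site still left the step mildly uphill. It expected a somewhat late saddle point, pulled earlier by the activated carbonyl, with Mn6-H6 stretched and C2-H6 still well above its final length.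

A: Now the calculation. What stands behind its energies?

B: OrbMol v2 was fitted to ωB97M-V/def2-TZVPD; a small network trained at this level on similar steps corrected its electronic energies. The electronic energies contain no zero-point energy, and a hydrogen moves in this step.

A: What did the energies come to?

B: Counting starts at the starting minimum, with gas-phase electronic energy. The step takes a climb of 9.5 kcal/mol to the saddle point. The barrier is counted from a single conformer and arrangement of the partners, and a lower one is not ruled out. The step ends 1.6 kcal/mol above its start.

A: How did the forecast do on those?

B: On the barrier the forecaster gave 10.0 kcal/mol, which is 0.5 kcal/mol too high. On the end minus the start the forecaster said 4.0 kcal/mol, which is 2.4 kcal/mol too high.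

A: And the geometry?

B: No bond lengths are given for the start and the end, as too few were checked. At the saddle point C2-H6 is 1.70 Å. Mn6-H6 reads 1.75 Å in the transition state. The angle Mn6-H6-C2 measures 151° in the transition state. O8···H3 is 1.81 Å in the transition structure. N3-H3 is 1.03 Å at the saddle point. At the saddle point O8-C2 reads 1.24 Å. At the saddle point Mn6-N3 reads 2.14 Å. Mn6-P4 is 2.24 Å at the transition state. At the saddle point Mn6-P5 measures 2.27 Å.

A: How did the forecast lengths turn out?

B: On C2-H6 in the transition structure the forecaster offered 1.60 Å, which is 0.10 Å too short. The forecast of 1.75 Å for Mn6-H6 in the transition structure met the computed value.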